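The question is which bonds have to be made and broken, named by their atom labels, and what stands at the reacting atoms in the step `CN(C)C(=O)[C@@H:7]([CH3:6])[N+:2](C)(C)[O-:8]>>CN(C)C(=O)[CH:7]=[CH2:6].C[N:2](C)[OH:8]`.

The step drawn here, read from left to right, is a Cope elimination.

One bond has to be made, H6-O8, and two have to be broken, H6-C6 and C7-N2. The reactant `[CH3:6][C@H:7](C(=O)N(C)C)[N+:2](C)(C)[O-:8]` is an amine oxide: N2 carries a formal positive charge, two methyl groups and C7, and O8, bound to N2, carries a formal negative charge. C7 is a stereocentre; beyond N2 it bears one hydrogen, the dimethylamide group through its carbonyl carbon, and C6, a methyl carbon that holds H6. H6 passes from C6 to O8. C7 parts from N2, and C6-C7 rises to a double bond. Two neutral molecules stand on the right. One of them, `[CH2:6]=[CH:7]C(=O)N(C)C`, is the dimethylamide of acrylic acid, with C6 as its methylene end and the carbonyl group on C7. The other, `C[N:2](C)[OH:8]`, is dimethylhydroxylamine, in which O8 carries the former H6 and N2 bears no formal charge.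

The barriers told here are electronic energies, all at B3LYP-D3(BJ)/def2-SVP; every barrier is taken from the reactant at its lowest located minimum; every structure stays as optimised in the gas phase; a solvent model changes the energy alone. This step's barrier is 17.5 kcal/mol in the gas phase and 19.9 kcal/mol in a conductor-like polarizable continuum model of acetonitrile: a change of +2.4 kcal/mol. In the class as counted, 73 steps, the median shift of the barrier is +4.5 kcal/mol; eight of ten lie between +2.5 kcal/mol and +5.5 kcal/mol; this step is one of the counted; it lies below that span. Should a further step of the class come up, the class's rule gives that step's barrier in the conductor-like model of acetonitrile as the one in the gas phase plus 4.5 kcal/mol; the margin on that is 2.0 kcal/mol, the farthest that the span runs from its median; the margin tells how well the one medium's barrier can stand in for the other's, nothing on the continuum model's accuracy. This step's barrier by the rule is 17.5 kcal/mol plus 4.5 kcal/mol, which is 22.0 kcal/mol; in the conductor-like model of acetonitrile the calculation finds 19.9 kcal/mol; the two lie 2.1 kcal/mol apart, outside the margin; had nothing been added, 2.4 kcal/mol would lie between the two. With the geometries unchanged, a better level, ωB97M-V/def2-TZVP, gives this step a gas-phase barrier of 28.6 kcal/mol.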